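Two paths leave the same starting structures, and a sceptic begins by asking what actually differs between them. The partners are the ketene `O=[C:5]=[C:4](F)F`, where C4 bears the two fluorines and C5 is the carbonyl carbon, and the alkyne `C[C:7]#[C:6]C1CCC1`, where C6 bears the cyclobutyl group and C7 the methyl group. Both ketene carbons have to find a partner at the triple bond, and the atoms can be paired in two ways.

The heavier-group carbon to carbonyl carbon path is drawn as `O=[C:5]=[C:4](F)F.C[C:7]#[C:6]C1CCC1>>C[C:7]1=[C:6](C2CCC2)[C:5](=O)[C:4]1(F)F`. Here C5-C6 and C4-C7 form. The lighter-group carbon to carbonyl carbon path is drawn as `O=[C:5]=[C:4](F)F.C[C:7]#[C:6]C1CCC1>>C[C:7]1=[C:6](C2CCC2)[C:4](F)(F)[C:5]1=O`. Here C5-C7 and C4-C6 form. On each path two bonds form, the ring of C4, C5, C6 and C7 closes, and C4-C5 drops to a single bond. Each product keeps the oxygen on C5, the fluorines on C4 and a double bond between C6 and C7. The products differ in the neighbour of C5: the carbon with the cyclobutyl group in one, the carbon with the methyl group in the other.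

The drawings settle nothing beyond this. How far has each new bond come at each transition state? How high is each barrier? Is the gap between the paths large enough to name one of them?

Talk of how far a bond has come needs a measure. By bond order is meant the Wiberg bond order in the IAO basis, at B3LYP-D3(BJ)/def2-SVP.

Take the heavier-group carbon to carbonyl carbon path. How far along is the new bond at the carbonyl carbon? In the calculation, C5-C6 has made 36% of its change in bond order at the transition state of the heavier-group carbon to carbonyl carbon path. And the new bond at the fluorine-bearing carbon? Here C4-C7 has made 8% of its change in bond order.

The same two questions now go to the rival path. For the bond at the carbonyl carbon, C5-C7 has made 33% of its change in bond order at the transition state of the lighter-group carbon to carbonyl carbon path. For the bond at the fluorine-bearing carbon, C4-C6 has made 7% of its change in bond order.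

Heights mean something only against a common zero, and both paths start from one and the same pair of molecules. The setting, unless another is named: electronic energy, ωB97M-V/def2-TZVP//B3LYP-D3(BJ)/def2-SVP, the gas phase, with a barrier measured from the separated molecules.

How high, then, does each path reach? Computed from that zero, the barrier in electronic energy above the separated molecules at ωB97M-V/def2-TZVP//B3LYP-D3(BJ)/def2-SVP in the gas phase on the heavier-group carbon to carbonyl carbon path, 2.7 kcal/mol, and that on the lighter-group carbon to carbonyl carbon path, 2.0 kcal/mol, are about the same. Does the gap between those two values carry any weight? The barrier in electronic energy above the separated molecules at ωB97M-V/def2-TZVP//B3LYP-D3(BJ)/def2-SVP in the gas phase of the lighter-group carbon to carbonyl carbon path and that of the heavier-group carbon to carbonyl carbon path lie 0.7 kcal/mol apart, which counts as about the same. Can one path be named on that evidence? The lighter-group carbon to carbonyl carbon path and the heavier-group carbon to carbonyl carbon path lie too close to name a winner.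

The sceptic still wants to know what separates the two transition states. Do they differ in overall build? The two paths are about the same in the mean share of their change in bond order that the two forming bonds have made and the synchronicity, all at the transition state. Where on its path does each one stand? The transition state is early in both paths.

Which of the two new bonds has come further in each structure? The optimised structures answer this one path at a time. At the transition state of the heavier-group carbon to carbonyl carbon path, C4-C7 is less advanced than C5-C6. The rival path pairs C5 with C7 and C4 with C6. At the transition state of the lighter-group carbon to carbonyl carbon path, C5-C7 is further along than C4-C6.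

The products remain to be asked about. How much energy lies between each of them and the starting pair? In the calculation, the reaction energy in electronic energy between the separate, relaxed molecules of the two sides at ωB97M-V/def2-TZVP//B3LYP-D3(BJ)/def2-SVP in the gas phase on the heavier-group carbon to carbonyl carbon path, -75.2 kcal/mol, and that on the lighter-group carbon to carbonyl carbon path, -75.8 kcal/mol, are about the same.

One check remains. What do the two transition states come to with the method that produced the geometries? The barrier in electronic energy above the separated molecules at B3LYP-D3(BJ)/def2-SVP in the gas phase on the heavier-group carbon to carbonyl carbon path, -1.4 kcal/mol, and that on the lighter-group carbon to carbonyl carbon path, -1.8 kcal/mol, are about the same.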